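Start with the drawing, `COC(=O)Cc1cc[c:4](-[c:7]2[n:9][o:8][c:6](=O)[o:2]2)s1>>COC(=O)Cc1cc[c:4]([N:9]=[C:7]=[O:2])s1.O=[C:6]=[O:8]`, and ask what sits on the reacting atoms. C4 is a ring carbon of a thiophene, next to its sulfur, and it carries C7. C7 carries N9 and O2, N9 is joined to O8, and O8 and O2 are both joined to the carbonyl carbon C6. The methyl ester side chain stands on the other carbon next to the sulfur. Which bonds have to change? C4-N9 forms, while C4-C7, N9-O8 and C6-O2 break. C6 leaves with O8 and its carbonyl oxygen as carbon dioxide, and C7 stays with N9 and O2 in the isocyanate.

The step drawn here, read from left to right, is a loss of carbon dioxide from a dioxazolone to an isocyanate (the Lossen type).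

What could be guessed from the structures alone? The forecaster pictured the thienyl carbon shifting to N9 with the ring opening. It reasoned that no free nitrene would form. The forecaster argued that an electron-rich thiophene should push electron density into the migration. It thought the nitrogen-oxygen bond weak. It expected a barrier below that of a simple nitrene-forming fragmentation. On the balance of the reaction, the forecaster reasoned that two weak ring bonds would be traded for the strong double bonds of carbon dioxide and a conjugated isocyanate. It expected a strongly favourable energy.

A number means nothing until its terms are fixed, and here unless something else is named, barriers are counted from the reactant at its lowest located minimum and given in electronic energy, in the gas phase, at ωB97M-V/def2-TZVP//B3LYP-D3(BJ)/def2-SVP.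

How high is the saddle point, then? The calculation arrives at a barrier that comes to 43.5 kcal/mol above the reactant at its lowest located minimum, in electronic energy at ωB97M-V/def2-TZVP//B3LYP-D3(BJ)/def2-SVP in the gas phase. On the height of the saddle point, the blind forecast of 31.0 kcal/mol for the barrier in electronic energy above the reactant at its lowest located minimum at ωB97M-V/def2-TZVP//B3LYP-D3(BJ)/def2-SVP in the gas phase proved 12.5 kcal/mol too low.

Is that the one number to quote? Bare electronic energy is only the first kind on the way. With zero-point energy comes a barrier that comes to 40.5 kcal/mol above the reactant at its lowest located minimum, in electronic energy with zero-point energy at ωB97M-V/def2-TZVP//B3LYP-D3(BJ)/def2-SVP in the gas phase. Enthalpy brings a barrier that comes to 41.1 kcal/mol above the reactant at its lowest located minimum, in enthalpy at ωB97M-V/def2-TZVP//B3LYP-D3(BJ)/def2-SVP in the gas phase. Free energy brings a barrier that comes to 40.2 kcal/mol above the reactant at its lowest located minimum, in free energy (harmonic, 1 atm) at ωB97M-V/def2-TZVP//B3LYP-D3(BJ)/def2-SVP in the gas phase.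

What about the softest vibrations? The treatment of low modes after Grimme gives each vibration an entropy between that of a harmonic oscillator and that of a free rotor, the closer to the rotor the softer the vibration, and it keeps zero-point energy and enthalpy harmonic. That treatment yields a barrier that comes to 40.1 kcal/mol above the reactant at its lowest located minimum, in free energy (low modes after Grimme, 1 atm) at ωB97M-V/def2-TZVP//B3LYP-D3(BJ)/def2-SVP in the gas phase.

Does the standard state matter? The two remaining entries are a barrier that comes to 40.2 kcal/mol above the reactant at its lowest located minimum, in free energy (harmonic, 1 M) at ωB97M-V/def2-TZVP//B3LYP-D3(BJ)/def2-SVP in the gas phase and a barrier that comes to 40.1 kcal/mol above the reactant at its lowest located minimum, in free energy (low modes after Grimme, 1 M) at ωB97M-V/def2-TZVP//B3LYP-D3(BJ)/def2-SVP in the gas phase.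

From where is the climb counted? The minimum at the reactant end of the path is a starting point of its own, and from it the climb comes out as a barrier that comes to 43.5 kcal/mol above the minimum at the reactant end of the path, in electronic energy at ωB97M-V/def2-TZVP//B3LYP-D3(BJ)/def2-SVP in the gas phase.

Where does the step lead?

The path ends with a reaction energy that comes to -38.3 kcal/mol between the minima at the two ends of the path, in electronic energy at ωB97M-V/def2-TZVP//B3LYP-D3(BJ)/def2-SVP in the gas phase.

The geometry method returns a reaction energy that comes to -43.2 kcal/mol between the minima at the two ends of the path, in electronic energy at B3LYP-D3(BJ)/def2-SVP in the gas phase.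

The relaxed molecules give a reaction energy that comes to -35.8 kcal/mol between the separate, relaxed molecules of the two sides, in electronic energy at ωB97M-V/def2-TZVP//B3LYP-D3(BJ)/def2-SVP in the gas phase.

The blind forecast of -58.0 kcal/mol for the reaction energy in electronic energy between the separate, relaxed molecules of the two sides at ωB97M-V/def2-TZVP//B3LYP-D3(BJ)/def2-SVP in the gas phase proved 22.2 kcal/mol too low.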